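`COC(=O)[CH:1]=[N+:6]=[N-:4].C1[CH:5]=[CH:3]1`

Let us draw the ring on the board: C1, N6, N4, C3 and C5, five atoms, and every bond that changes lies on that loop. Three of the atoms come from the diazo ester `COC(=O)[CH:1]=[N+:6]=[N-:4]`, where C1 carries a hydrogen and the methyl ester group, N6 is the middle nitrogen with the formal positive charge, and N4 is the terminal nitrogen with the formal negative charge. The other two come from cyclopropene, `C1[CH:5]=[CH:3]1`, where C5 and C3 are the two ends of the double bond, bridged by a methylene group.

What has to happen is plain from the product `COC(=O)[C@@H:1]1[N:6]=[N:4][C@H:3]2C[C@@H:5]12`. C1-C5 forms and N4-C3 forms. C1-N6 drops to a single bond, C5-C3 drops to a single bond, and the three-membered ring stays in place, now sharing an edge with a new five-membered ring. The whole change, with labels, is `COC(=O)[CH:1]=[N+:6]=[N-:4].C1[CH:5]=[CH:3]1>>COC(=O)[C@@H:1]1[N:6]=[N:4][C@H:3]2C[C@@H:5]12`.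

So we have questions to put. How many stages does the path have? Where on it does the transition state lie? How far has each of the two new bonds come at a given point? How high is the barrier?

Two conventions go up in the corner of the board. On the bonds, by bond order is meant the Wiberg bond order in the IAO basis. On the energies, energies are given in electronic energy at B3LYP-D3(BJ)/def2-SVP in the gas phase, unless something else is named, and a barrier is counted from the complex of the two partners.

Now we walk from the reactant end. On the number of stages, the path has a single stage. Our eyes go to the two gaps, the one between C1 and C5 and the one between N4 and C3, and we ask where the atoms stand on the way up. In the calculation, 25% into the stretch of the path in which the bonds change, the electronic energy at B3LYP-D3(BJ)/def2-SVP in the gas phase stands at 13.1 kcal/mol above the complex of the two partners; C1-C5 is 2.34 Å long (bond order 0.21), N4-C3 is 2.39 Å long (0.19).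

Next we look for the top of the profile. On the computed path the transition state comes at 32% of the stretch of the path in which the bonds change, and judged by how far the bond changes have come, the transition state is early. The height found there is a 13.7 kcal/mol barrier in electronic energy above the complex of the two partners at B3LYP-D3(BJ)/def2-SVP in the gas phase. A single-point energy on the same geometries yields a 15.9 kcal/mol barrier in electronic energy above the complex of the two partners at ωB97M-V/def2-TZVP//B3LYP-D3(BJ)/def2-SVP in the gas phase.

Beyond the saddle point we keep watching the same two gaps, and we want to see each bond's progress for itself. For the carbon-carbon contact, C1-C5 reaches half of its change at 45% of the stretch of the path in which the bonds change. For the nitrogen-carbon contact, N4-C3 reaches half of its change at 50% of that stretch.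

That sends us to the middle of the stretch, where we take lengths, bond orders and energy at once. The optimised path has it that 50% into the stretch of the path in which the bonds change, the electronic energy at B3LYP-D3(BJ)/def2-SVP in the gas phase stands at 7.5 kcal/mol above the complex of the two partners; C1-C5 is 2.04 Å long (bond order 0.58), N4-C3 is 2.14 Å long (0.51).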